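Question: which bonds change when ethane meets the amidine drawn below, and how high is the barrier of the step? In `C[CH3:6].[H]/N=[C:3](/C)[N:8](C)C>>C[NH:8]C.[H]/N=[C:3](/C)[CH2:6]C`, C3 bears a methyl group, a double bond to an imine nitrogen that carries one hydrogen, and N8; N8 bears two methyl groups as well as C3; C6 is a carbon of ethane and bears a methyl group, H6 and two further hydrogens. In this step a carbon-carbon bond forms, a hydrogen-nitrogen bond forms, a carbon-hydrogen bond breaks and a carbon-nitrogen bond breaks; the steps of its class, steps that start from two molecules, taken from a public data set and computed anew, all share this pattern of bonds between the same elements. The class takes in which changing bonds share an atom and leaves out all else in a structure; in size the members go up to 10 non-hydrogen atoms. The amidine offers C3 with N8 attached, and N8-C3 breaks. Ethane offers C6 with H6 attached, and C6-H6 breaks. In the same step C3-C6 forms and N8-H6 forms: the two molecules exchange partners, C6 going to C3 and H6 going to N8. At the saddle point C3, C6, H6 and N8 form a ring of four atoms. All four species are drawn neutral, and no atom bears a formal charge. One product is the imine `[H]/N=[C:3](/C)[CH2:6]C`, in which C3 now bears an ethyl group where the dimethylamino group stood. The other is dimethylamine `C[NH:8]C`, in which N8 now bears the former H6 as well as its two methyl groups. Both barriers count from the separated molecules, at B3LYP-D3(BJ)/def2-SVP, with geometries and harmonic frequencies of that level, as ideal gases at 298.15 K and 1 atm each; in this class two molecules meet at the saddle point. To the electronic barrier are added the changes in zero-point energy and thermal enthalpy and the entropy term, which is minus the temperature times the change in entropy. In electronic energy the barrier is 81.1 kcal/mol, in free energy 90.0 kcal/mol: this step's correction comes to +8.9 kcal/mol. The entropy term alone comes to +10.9 kcal/mol: at the saddle point two molecules move as one unit, and free motion has turned into vibration. Four in five of 130 counted steps of the class show a correction from +8.3 kcal/mol to +11.2 kcal/mol, median +9.7 kcal/mol; this step's correction lies inside that range. A margin of 1.5 kcal/mol around the electronic barrier plus 9.7 kcal/mol took in at least four in five of these steps: keep it for a further step. On this step the rule predicts 90.8 kcal/mol, the calculation finds 90.0 kcal/mol, 0.8 kcal/mol away, inside the margin.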